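`[H]/N=[C:1](C)\[C:2]([OH:4])=[C:7](/O)C=C`

Two bonds are redrawn in this step: C7-C1 forms and C2-C1 breaks. In the reactant `[H]/N=[C:1](C)\[C:2]([OH:4])=[C:7](/O)C=C` the imine carbon C1 is attached to C2, which carries the hydroxyl oxygen O4 and is doubly bonded to C7. In the product `[H]/N=[C:1](/C)[C:7](O)(C=C)/[C-:2]=[O+:4]\[H]` the same imine carbon is attached to C7. The whole imine group, with its methyl group, has moved from one carbon to the neighbouring one.

What is left at the two carbons? C7 now holds four single bonds: to C1, to its own hydroxyl group, to the vinyl group and to C2. C2 keeps two neighbours only, C7 and O4, and is drawn with a negative formal charge next to a positively charged O4. The bond C2-O4 rises to a double bond, and C2-C7 drops to a single bond.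

Which atoms take part at the saddle point? C1 leaves C2 and arrives at C7 while these two remain joined, so the reacting atoms C1, C2 and C7 form a ring of three atoms at the transition state.

How high is such a saddle point above the reactant, and how much does the answer depend on the level at which it is asked? The saddle point and the minima on both sides were optimised at B3LYP-D3(BJ)/def2-SVP, and every other level is a single point on those geometries. As a convention, what follows is electronic energy at B3LYP-D3(BJ)/def2-SVP in the gas phase wherever nothing else is named, with each barrier counted from the minimum at the reactant end of the path.

At the geometry's own level the calculation gives a barrier in electronic energy above the minimum at the reactant end of the path at B3LYP-D3(BJ)/def2-SVP in the gas phase that comes to 73.3 kcal/mol. For the product end it gives a reaction energy in electronic energy between the minima at the two ends of the path at B3LYP-D3(BJ)/def2-SVP in the gas phase that comes to 59.3 kcal/mol.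

What happens when the dispersion term is left out and the basis set is kept? The calculation then gives a barrier in electronic energy above the minimum at the reactant end of the path at B3LYP/def2-SVP//B3LYP-D3(BJ)/def2-SVP in the gas phase that comes to 74.2 kcal/mol. Against the starting level, going from B3LYP-D3(BJ)/def2-SVP to B3LYP/def2-SVP//B3LYP-D3(BJ)/def2-SVP, in electronic energy in the gas phase, moves the barrier, counted from the minimum at the reactant end of the path, by 0.9 kcal/mol, which counts as about the same.

What does the next level give? The calculation yields a barrier in electronic energy above the minimum at the reactant end of the path at M06-2X/def2-TZVP//B3LYP-D3(BJ)/def2-SVP in the gas phase that comes to 70.4 kcal/mol. Here going from B3LYP-D3(BJ)/def2-SVP to M06-2X/def2-TZVP//B3LYP-D3(BJ)/def2-SVP, in electronic energy in the gas phase, lowers the barrier, counted from the minimum at the reactant end of the path, by 2.9 kcal/mol. The reaction energy comes out as a reaction energy in electronic energy between the minima at the two ends of the path at M06-2X/def2-TZVP//B3LYP-D3(BJ)/def2-SVP in the gas phase that comes to 56.8 kcal/mol.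

One level remains. The calculation gives a barrier in electronic energy above the minimum at the reactant end of the path at ωB97M-V/def2-TZVP//B3LYP-D3(BJ)/def2-SVP in the gas phase that comes to 68.7 kcal/mol, and beside it stands a reaction energy in electronic energy between the minima at the two ends of the path at ωB97M-V/def2-TZVP//B3LYP-D3(BJ)/def2-SVP in the gas phase that comes to 53.1 kcal/mol. Set against the geometry's own level, going from B3LYP-D3(BJ)/def2-SVP to ωB97M-V/def2-TZVP//B3LYP-D3(BJ)/def2-SVP, in electronic energy in the gas phase, lowers the barrier, counted from the minimum at the reactant end of the path, by 4.6 kcal/mol.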